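Take a look at the reacting atoms in this drawing: `C1c2c([C@H](C1)NC[C:8]#[CH:4])cccc2OCCOc1ccccc1.[N+:6](=[N:3]C1CCCCC1)=[N-:1]>>[n:3]1(C2CCCCC2)[c:8]([cH:4][n:1][n:6]1)CN[C@@H]1c2c(c(ccc2)OCCOc2ccccc2)CC1`. What sits on them? C4 carries one hydrogen and nothing else. C8 carries a methylene group, and that methylene is bonded to a secondary amine nitrogen. The other neighbour of that nitrogen is a ring carbon of a fused bicycle, and a phenoxyethoxy chain stands on the benzene ring of the bicycle. In the azide, N3 bears the cyclohexyl ring, N6 carries the formal plus charge, and N1 carries the formal minus charge and no substituent.

Which bonds have to form? Two bonds form, C4-N1 and C8-N3. In the product C4, C8, N3, N6 and N1 all sit in one triazole ring, and the cyclohexyl ring and the methylene group stand on neighbouring ring atoms. The drawing shows a cycloaddition of an azide to a terminal alkyne that gives the 1,5-triazole.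

What would you estimate from these structures? The forecaster had the structures, the changing bonds, the method and the questions, but no number. The forecaster reasoned that the aminomethyl group would pull only weakly on the alkyne. It expected azide and alkyne to need a good deal of bending, and it judged that bending to be the main cost. It reasoned that contact between the two partners would stabilise the reactants, and it thought the loss of that contact at the transition state would add to the barrier.

And the two forming bonds? The forecaster expected the cyclohexyl group to come close to the substituted carbon C8, and it expected repulsion there to hold C8-N3 somewhat long. It reasoned that the exposed atoms C4 and N1 could approach each other more closely. Energies and structures were computed with OrbMol v2 (a neural network potential). The potential was fitted to ωB97M-V with def2-TZVPD. A small network trained on similar steps at the potential's target DFT level corrected both geometries and energies.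

Now turn to the saddle point itself. The transition state shows lengths of 2.11 Å for C4-N1 and 2.14 Å for C8-N3. Take C4-N1. The guess of 2.13 Å for C4-N1 proved 0.02 Å too long. The forecast of 2.20 Å for C8-N3 proved 0.06 Å too long. For comparison, the product has C4-N1 of length 1.36 Å in the path's last minimum and C8-N3 at 1.35 Å at the product end.

What do the bonds look like in electronic terms? GFN2-xTB supplied the Wiberg bond orders and the charges. The two forming bonds show a bond order of 0.29 for C4-N1 in the transition state and a bond order of 0.25 for C8-N3. Between the alkyne carbons you find a bond order of 2.58 for C4-C8. Inside the azide you find a bond order of 1.49 for N3-N6 and a bond order of 2.04 for N6-N1.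

How high is the barrier, then? Barriers are counted from the two partners' complex, as gas-phase electronic energy. For this step the calculation yields a 23.7 kcal/mol barrier. The blind forecast of 24.0 kcal/mol for the barrier was 0.3 kcal/mol too high. A single arrangement and conformer of the partners was followed, and a lower one may exist.

And where does the step finish? The calculation yields a -70.4 kcal/mol reaction energy from start to end of the path.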